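A: The forecaster saw the structures, the bonds that change, the level and the medium, and it saw no number of the calculation. The reaction as drawn is `O=c1ccn(C[C@H](N)[C:1](=O)[O-:9])c(n1Cc1n[nH]nn1)=O.[CH3:6][Br:5]>>[C@@H](Cn1c(=O)n(c(cc1)=O)Cc1nn[nH]n1)(N)[C:1](=O)[O:9][CH3:6].[Br-:5]`

B: What can be read off the drawing?

A: The step is a displacement of halide from an alkyl halide by a carboxylate. In the reactants O9 carries the negative charge of the carboxylate group, and C6 is the methyl carbon bonded to Br5. In the products O9 is bonded to both C1 and C6 in a methyl ester, and Br5 stands alone as bromide. O9-C6 forms and C6-Br5 breaks.

B: What did the forecaster make of the attacking group?

A: The forecaster reasoned that the carboxylate would be a fairly weak nucleophile with its charge delocalised. It expected the nearby amine and the acidic ring hydrogen of the tetrazole to stabilise that charge within the molecule. It reasoned that this stabilisation would be partly given up at the transition state, which should raise the barrier.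

B: Anything pulling against that?

A: The forecaster assumed a clearly exothermic step, and it reasoned that bromide would be a good leaving group. Both should work against the rise in the barrier.

B: And the two bonds at the transition state?

A: The forecaster judged the transition state somewhat early. It reasoned that the exothermic step would favour that, while the weak nucleophile should keep it from an extreme. It expected C6-Br5 to be stretched, and it expected O9-C6 to stand long compared with an ordinary ester single bond.

B: Then to the calculation. How high does the barrier lie?

A: Both geometries and energies come from the neural network potential OrbMol v2. The zero is the partners' complex, in gas-phase electronic energy, except where stated. The calculation gives an 8.6 kcal/mol barrier. The blind guess of 15.0 kcal/mol for the barrier lay 6.4 kcal/mol too high. The barrier belongs to one starting conformer.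

B: How far have the bonds changed at the transition state?

A: GFN2-xTB yielded the Wiberg bond orders and the charges. The computed structure shows a bond order of 0.30 for O9-C6 in the transition structure, a bond order of 0.58 for C6-Br5 and a bond order of 1.41 for C1-O9.

B: What are the lengths of the new bond?

A: The computed pair is O9-C6 measuring 1.46 Å at the product end and O9-C6 measuring 2.05 Å at the saddle point. The forecast of 2.05 Å for O9-C6 proved right to the printed digit.

B: And the bond to bromine?

A: Here the pair is C6-Br5 measuring 1.98 Å at the path's reactant end and C6-Br5 measuring 2.35 Å at the transition state. The forecast of 2.33 Å for C6-Br5 proved 0.02 Å too short. The potential stands in for ωB97M-V with def2-TZVPD.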